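`O=[c:1]1[o:6][n:8][c:9](-[c:2]2ccc(OC(F)(F)F)nc2)[o:5]1`

On the drawn ring, C9 carries the pyridine through C2 and has N8 and O5 as its ring neighbours, while C1 carries the carbonyl oxygen and sits between O5 and O6. The pyridine bears a trifluoromethoxy group on the ring carbon opposite C2, next to the pyridine nitrogen. The reaction as drawn is `O=[c:1]1[o:6][n:8][c:9](-[c:2]2ccc(OC(F)(F)F)nc2)[o:5]1>>O=[C:1]=[O:6].FC(F)(F)Oc1cc[c:2]([N:8]=[C:9]=[O:5])cn1`.

As drawn, from left to right, this step is a loss of carbon dioxide from a dioxazolone to an isocyanate (the Lossen type).

The new bond is C2-N8, and C2-C9, N8-O6 and C1-O5 break. C9-O5 rises to a double bond, and O6-C1 rises to a double bond. C1 leaves with O6 and its carbonyl oxygen as carbon dioxide, and N8, C9 and O5 stay on the pyridine as the isocyanate.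

From the structures one would expect the weak nitrogen-oxygen bond to start things off. The forecaster reasoned that the ring would unzip at the start, with N8-O6 and C1-O5 loosening. The forecaster thought that the aryl group would begin its shift to N8 only once nitrogen had become electron-poor. It reasoned that the electron-poor pyridine would migrate reluctantly, so C2-N8 should trail the ring opening. The forecaster pictured a path in two stages, with ring cleavage and then the aryl shift. The transition state was expected to be central because the ring would be partly opened there and the migration not yet begun. The barrier was expected to come from a ring opening that would have no nucleophilic help.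

What follows is electronic energy at B3LYP-D3(BJ)/def2-SVP in the gas phase wherever nothing else is named, with each barrier counted from the minimum at the reactant end of the path. The bond orders are of Wiberg's kind, in the IAO basis and the charges are IAO charges.

The bonds to watch are C1-O5 and N8-O6: at 26% of the stretch of the path in which the bonds change the electronic energy at B3LYP-D3(BJ)/def2-SVP in the gas phase is 37.5 kcal/mol above the minimum at the reactant end of the path, with C2-N8 at 2.27 Å (bond order 0.06), C2-C9 at 1.51 Å (0.93), N8-O6 at 1.73 Å (0.62), C1-O5 at 1.99 Å (0.34).

Where does the transition state lie? The transition state comes at 37% of the stretch of the path in which the bonds change. The blind forecast that the transition state would be central holds: the four forming and breaking bonds have made 45% of their change in bond order at the transition state, on average: by that measure (under 40% early, over 60% late) it is central; where it lies on the way, in per cent of the stretch, is another measure.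

For the height of that saddle point, the calculation gives a barrier of 44.0 kcal/mol in electronic energy above the minimum at the reactant end of the path at ωB97M-V/def2-TZVP//B3LYP-D3(BJ)/def2-SVP in the gas phase. The path itself has a barrier of 41.5 kcal/mol in electronic energy above the minimum at the reactant end of the path at B3LYP-D3(BJ)/def2-SVP in the gas phase. The blind forecast of 33.0 kcal/mol for the barrier in electronic energy above the minimum at the reactant end of the path at B3LYP-D3(BJ)/def2-SVP in the gas phase was 8.5 kcal/mol too low.

Do the bonds change together or one after the other? The blind forecast that C1-O5 would change before C2-N8 along the path holds: along the path C2-N8 lags behind C1-O5. In the ring, C1-O5 is half changed at 18% of the stretch of the path in which the bonds change, and N8-O6 is half changed at 31% of that stretch. The expectation that the nitrogen-oxygen bond would start things off does not hold: along this path N8-O6 lags behind C1-O5. At C2, C2-N8 is half changed at 63% of that stretch, and C2-C9 is half changed at 64% of that stretch. As for the shape of the path, the blind forecast that the path would run in two stages does not hold: the path runs in one stage.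

The atom to look at now is C2, between C9 and N8: at 74% of the stretch of the path in which the bonds change the electronic energy at B3LYP-D3(BJ)/def2-SVP in the gas phase is 11.1 kcal/mol above the minimum at the reactant end of the path, with C2-N8 at 1.63 Å (bond order 0.73), C2-C9 at 1.74 Å (0.35), N8-O6 at 2.50 Å (0.01), C1-O5 at 2.51 Å (0.02).

The point at 74% of that stretch is not the path's end: its energy stands 57.7 kcal/mol above the minimum at the product end of the path. The step has a reaction energy of -46.6 kcal/mol in electronic energy between the minima at the two ends of the path at B3LYP-D3(BJ)/def2-SVP in the gas phase.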